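The bonds to make in `C/[CH:2]=[CH:3]/[CH:1]=[CH2:5].Fc1cccc(C[CH:9]=[O:8])c1>>C[C@@H:2]1[CH:3]=[CH:1][CH2:5][C@H:9](Cc2cccc(F)c2)[O:8]1` are C5-C9 and C2-O8, and a six-membered ring containing O8 closes. Along the way C9-O8 drops to a single bond, C5-C1 drops to a single bond, C3-C2 drops to a single bond and C1-C3 rises to a double bond. This is the 3-fluorophenyl member, made from the diene `C=C/C=C/C` and the aldehyde `[O:8]=[CH:9]Cc1cccc(F)c1`. The other member keeps the same diene and swaps the 3-fluorophenyl group for a dimethylcarbamoyl group, which gives the aldehyde `CN(C)C(=O)C[CH:9]=[O:8]`. In both aldehydes the swapped group is on the methylene carbon next to C9, and that methylene carbon itself gains no bond. As a chemist planning this ring, I want to know two things. What does a swap at that distance do to the barrier? And does it change the way the two new bonds share the work?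

The setting, unless another is named: electronic energy, ωB97M-V/def2-TZVP//B3LYP-D3(BJ)/def2-SVP, the gas phase, with a barrier measured from the separated molecules. The members are compared by their endo transition states, and the exo ones are left out. For the barrier, in the calculation, going from the dimethylcarbamoyl member to the 3-fluorophenyl member lowers the barrier in electronic energy above the separated molecules at ωB97M-V/def2-TZVP//B3LYP-D3(BJ)/def2-SVP in the gas phase by 1.1 kcal/mol, from 21.5 kcal/mol to 20.4 kcal/mol.

Now the two transition states. C9 stands next to the methylene carbon that carries the swapped group, and the bond it gains is C5-C9. How does that bond compare with C2-O8 in each member? The bond orders are of Wiberg's kind, in the IAO basis, at B3LYP-D3(BJ)/def2-SVP. The calculation finds that at the transition state of the dimethylcarbamoyl member, C5-C9 is further along than C2-O8, and that at the transition state of the 3-fluorophenyl member, C2-O8 is less advanced than C5-C9. Side by side, the two members are about the same in the mean share of their change in bond order that the two forming bonds have made, the share of its change in bond order that C5-C9 has made, the share of its change in bond order that C2-O8 has made and the synchronicity, all at the transition state.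

Where on the path does each transition state stand? The transition state is central in both members. And where does the step end? The computed result is that the reaction energy in electronic energy between the separate, relaxed molecules of the two sides at ωB97M-V/def2-TZVP//B3LYP-D3(BJ)/def2-SVP in the gas phase for the dimethylcarbamoyl member, -29.8 kcal/mol, and that for the 3-fluorophenyl member, -30.0 kcal/mol, are about the same.

For a final look at the barriers, the calculation also has that the barrier in electronic energy above the separated molecules at B3LYP-D3(BJ)/def2-SVP in the gas phase for the dimethylcarbamoyl member, 16.4 kcal/mol, is higher than that for the 3-fluorophenyl member, 13.4 kcal/mol.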